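The ring in which the bonds change has five atoms at the saddle point of `CC(C)/[CH:4]=[S+:2]/[O-:8].CO/[CH:5]=[CH:3]/C>>CO[C@H:5]1[O:8][S:2][C@H:4](C(C)C)[C@@H:3]1C`, namely the reacting atoms S2, C4, C3, C5 and O8. As drawn, from left to right, this step is a 1,3-dipolar cycloaddition of a sulfine (a thiocarbonyl oxide) to an alkene. This sulfine has two forms, and this step starts from the one with the larger group on carbon across from the oxygen; its barrier and reaction energy count from that form alone.

On the left, C4 carries the isopropyl group and a hydrogen and is double-bonded to S2, and S2 carries O8; the drawing puts a formal positive charge on S2 and a formal negative charge on O8. In the alkene, C5 bears the methoxy group, C3 bears the methyl group, and the double bond joins C3 and C5. Two bonds form: C4-C3 closes one side of the ring and O8-C5 closes the other. C4-S2 drops to a single bond, and C3-C5 drops to a single bond. The drawn product holds a ring of five atoms with the isopropyl group on C4, the methyl group on C3 and the methoxy group on C5. The saddle point has the endo shape, with the methyl group as the reference group.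

The saddle point and the minima on both sides were optimised at B3LYP-D3(BJ)/def2-SVP, and every further level in this paragraph is a single point on those structures. How high is the barrier, what is the reaction energy, and how far do these numbers differ from level to level?

In what comes, energies are given in electronic energy at B3LYP-D3(BJ)/def2-SVP in the gas phase and a barrier is counted from the separated molecules, unless something else is named. The optimisation level itself yields a 3.9 kcal/mol barrier above the separated molecules, in electronic energy at B3LYP-D3(BJ)/def2-SVP in the gas phase. For the conversion of the two molecules into the product, the calculation has a reaction energy that comes to -49.2 kcal/mol between the separate, relaxed molecules of the two sides, in electronic energy at B3LYP-D3(BJ)/def2-SVP in the gas phase.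

What does the barrier come to when the functional stays and only the basis set changes? This single point yields a 12.0 kcal/mol barrier above the separated molecules, in electronic energy at B3LYP-D3(BJ)/def2-TZVP//B3LYP-D3(BJ)/def2-SVP in the gas phase. Across the whole step it has a reaction energy that comes to -30.5 kcal/mol between the separate, relaxed molecules of the two sides, in electronic energy at B3LYP-D3(BJ)/def2-TZVP//B3LYP-D3(BJ)/def2-SVP in the gas phase. In electronic energy in the gas phase, the change from B3LYP-D3(BJ)/def2-SVP to B3LYP-D3(BJ)/def2-TZVP//B3LYP-D3(BJ)/def2-SVP raises the barrier, counted from the separated molecules, by 8.1 kcal/mol.

And with another functional on that same basis set? The next single point carries a 14.8 kcal/mol barrier above the separated molecules, in electronic energy at ωB97M-V/def2-TZVP//B3LYP-D3(BJ)/def2-SVP in the gas phase. Across the step there stands a reaction energy that comes to -41.2 kcal/mol between the separate, relaxed molecules of the two sides, in electronic energy at ωB97M-V/def2-TZVP//B3LYP-D3(BJ)/def2-SVP in the gas phase. In electronic energy in the gas phase, the change from B3LYP-D3(BJ)/def2-SVP to ωB97M-V/def2-TZVP//B3LYP-D3(BJ)/def2-SVP raises the barrier, counted from the separated molecules, by 10.9 kcal/mol.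

One further functional remains, again on that basis set. The last single point carries a 16.8 kcal/mol barrier above the separated molecules, in electronic energy at ωB97X-D/def2-TZVP//B3LYP-D3(BJ)/def2-SVP in the gas phase. Its counterpart for the whole step is a reaction energy that comes to -36.2 kcal/mol between the separate, relaxed molecules of the two sides, in electronic energy at ωB97X-D/def2-TZVP//B3LYP-D3(BJ)/def2-SVP in the gas phase. In electronic energy in the gas phase, the change from B3LYP-D3(BJ)/def2-SVP to ωB97X-D/def2-TZVP//B3LYP-D3(BJ)/def2-SVP raises the barrier, counted from the separated molecules, by 12.9 kcal/mol.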